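How high is the barrier of the step `C1(CC1)Nc1c2c(nc(N)n1)n(cn2)[C@H]1[C@@H:8]([C@H:2](C(CO)=C1F)[O:5][C:4](C)=[O:3])O>>C[C:4](=[O:5])[OH:3].C1([C@H]([C:8](O)=[CH:2]C=1CO)n1c2c(c(NC3CC3)nc(N)n2)nc1)F`?

In kind, the step is a loss of acetic acid from an acetate.

The reactant is built on a five-membered carbocycle with one ring double bond, and the two carbons of that double bond carry a hydroxymethyl group and a fluorine. The acetate group is bonded to C2 through O5; its carbonyl carbon is C4 and its carbonyl oxygen is O3. C8 is a ring neighbour of C2 and bears a hydroxyl group and H8. The other ring neighbour of C2 is the alkene carbon with the hydroxymethyl group. The other ring neighbour of C8 is the carbon that bears a purine through a ring nitrogen, and that purine has an amino group and a cyclopropylamino group.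

The drawn structures require two bonds to break, O5-C2 and C8-H8, and one to form, O3-H8. In the products C4-O3 drops to a single bond, C4-O5 turns into a double bond and C2-C8 becomes double. The ring of the larger product then holds two double bonds, with the hydroxyl group on C8.

H8 has to change partner, and O5 has to part from C2. How long are these bonds at the saddle point? The two breaking bonds appear with O5-C2 of length 1.45 Å at the reactant end of the path and C8-H8 measuring 1.09 Å at the path's start. The three bonds in question show an O3-H8 distance of 1.42 Å and O5-C2 at 2.23 Å and C8-H8 at 1.26 Å at the saddle point. The hydroxyl group of the acid has O3-H8 at 0.98 Å at the path's product end.

GFN2-xTB yielded the Wiberg bond orders. How far has each bond changed? The two breaking bonds have an O5-C2 bond order of 0.17 at the saddle point and a C8-H8 bond order of 0.50. The forming bond has an O3-H8 bond order of 0.30. The acetate carbon carries a C4-O3 bond order of 1.42 and a C4-O5 bond order of 1.48. The ring bond between the two reacting carbons has a C2-C8 bond order of 1.29.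

What remains is the height of the step. Counting starts at the path's first minimum, in gas-phase free energy (Grimme's treatment of low modes, 298 K, 1 atm). The origin of both geometries and energies is OrbMol v2 (a neural network potential). The potential was built to copy ωB97M-V with def2-TZVPD. A small network taught on like steps at the potential's target DFT level adjusted the electronic energies and left the geometries unchanged. For this step the computation shows an activation barrier of 39.3 kcal/mol. And where does the step finish? The reaction as drawn comes out with a -0.1 kcal/mol reaction energy between the minima at either end, with the products still together as one complex. A single starting conformer lies behind the barrier. The drawing leaves out a hydrogen bond from a hydroxyl hydrogen to O5, present at the transition state and at the end. Thermal terms stem from the potential without the correction.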